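`C/[N:9]=[CH:6]/[O:3][c:7]1ccc(Cl)cn1`

A methyl group sits on N9, a single hydrogen on C6, and a chlorinated pyridine ring on O3 by way of its ring carbon C7, in the step `C/[N:9]=[CH:6]/[O:3][c:7]1ccc(Cl)cn1>>C[N:9]([CH:6]=[O:3])[c:7]1ccc(Cl)cn1`. As drawn, from left to right, this step is a Chapman rearrangement. The reactant is an imidate. Its reacting atoms run in an open chain, C7, O3, C6, N9, with the methyl group beyond N9. C6 carries its hydrogen, a double bond to N9 and a single bond to O3. That double bond is drawn with the methyl group and O3 on opposite sides. C7 stands directly beside the ring nitrogen, which bears no label in the drawing. The chlorine sits across the six-membered ring from C7: two ring carbons lie between them along one path, and the ring nitrogen and one ring carbon along the other. Reactant and product are isomers, and the step takes one molecule to one molecule. Four bonds change. C7-N9 forms. C7-O3 breaks. O3-C6 rises to a double bond. C6-N9 drops to a single bond. The drawing leaves the bonds within the ring, the carbon-chlorine bond, the bond to the methyl group and the bond to the hydrogen on C6 as they were. The product is a formamide: N9 now bears the ring through the new bond to C7, and O3 is a terminal oxygen on C6. Both barriers are electronic energies in the gas phase, counted from the reactant at its lowest located minimum, on geometries from B3LYP-D3(BJ)/def2-SVP. Between M06-2X/def2-TZVP and ωB97M-V/def2-TZVP this step's barrier moves by -3.1 kcal/mol: from 42.7 kcal/mol to 39.6 kcal/mol. The 117 steps of its class computed alike show -3.1 kcal/mol in the median for that change, eight of ten between -3.9 kcal/mol and -2.7 kcal/mol: this step lies inside that span. What to allow for on a next step of this class computed alike: 0.8 kcal/mol around the barrier at M06-2X/def2-TZVP with the class's median added, as in eight of ten or more of these steps. On this step itself 42.7 kcal/mol with the median added gives 39.6 kcal/mol, 0.0 kcal/mol from the 39.6 kcal/mol at ωB97M-V/def2-TZVP: within that allowance; taken as it is, the barrier at M06-2X/def2-TZVP misses that at ωB97M-V/def2-TZVP by 3.1 kcal/mol; this step is one of the 117 steps counted.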